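Question: for the step `[CH2:2]=[N+:4]=[N-:6].C[C:8]#[C:3]c1ccc(Cl)cc1>>C[C:8]1=[C:3](c2ccc(Cl)cc2)[N:6]=[N:4][CH2:2]1`, what does the transition state look like and how high is the barrier?

The first thing the forecaster thought was that the diazo carbon C2 would be the nucleophilic end of its molecule. It reasoned that this carbon should attack the more electrophilic alkyne carbon C8. The forecaster expected negative charge to build at C3 during that attack, and the chlorophenyl ring should stabilise it. The forecaster expected the carbon-carbon bond C2-C8 to have the shorter distance at the transition state, driven by that nucleophilic carbon. The nitrogen-carbon bond N6-C3 should stay longer, because the terminal nitrogen should be the less nucleophilic end and the aryl-bearing carbon should be harder to reach. The forecaster judged that the transition state would be early. The alkyne should only be starting to bend there, and the forming bonds should remain distant from their final lengths. The forecaster expected a strongly exothermic ring closure, and that should also place the transition state early. On the barrier, the forecaster argued that an alkyne substituted at both ends should cost more than a terminal one. It reasoned that partial loss of the aryl conjugation should add to that cost, while charge stabilisation by the same ring should keep the sum in check. It guessed one figure for the barrier and one length for each new bond.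

As drawn, from left to right, this step is a 1,3-dipolar cycloaddition of a diazo compound to an alkyne.

Partner A is `[CH2:2]=[N+:4]=[N-:6]`, which bears C2, N4 and N6, and partner B is `C[C:8]#[C:3]c1ccc(Cl)cc1`, which bears C3 and C8. C2 is the methylene carbon of partner A and N6 its terminal nitrogen, with N4 between them. In partner B, C8 carries the methyl group and C3 the chlorophenyl ring. Two bonds form, C2-C8 and N6-C3, so a ring of five atoms closes, made of C2, N4, N6, C3 and C8. In the product, C2-N4 drops to a single bond and C8-C3 drops from a triple to a double bond.

What does the path look like? The path has a single stage. Its saddle point has a single imaginary frequency of 455i cm-1. C2-C8 makes up 75% of the stretching of the two forming bonds in the imaginary mode, and N6-C3 makes up 25% of the stretching of the two forming bonds in the imaginary mode.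

Next comes the geometry of that structure. The optimised structure has C2-C8 at 2.17 Å at the transition state. The forecast of 2.22 Å for C2-C8 was 0.05 Å too long, which counts as a hit. The nitrogen side of the ring shows N6-C3 at 2.48 Å. The forecast of 2.45 Å for N6-C3 was 0.03 Å too short, which counts as a hit. In the closed ring the calculation has C2-C8 at 1.49 Å at the product end of the path and N6-C3 at 1.44 Å.

The bond orders are of Wiberg's kind, in the IAO basis and the charges are IAO charges, at B3LYP-D3(BJ)/def2-SVP. How far have the bonds come at the saddle point? The two new bonds show a C2-C8 bond order of 0.34 at the transition state and an N6-C3 bond order of 0.20. C2-C8 stands at 33% of its change in bond order, and N6-C3 stands at 18% of its change in bond order. The two forming bonds have made 26% of their change in bond order on average, with a synchronicity of 0.71 at the transition state. The bonds already present stand at a C2-N4 bond order of 1.30 at the transition state, a C8-C3 bond order of 2.44 and an N4-N6 bond order of 2.33. The blind forecast that the transition state would be early holds: this is an early transition state.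

Turning to the frontier orbitals, the gap from the HOMO of partner A to the LUMO of partner B at B3LYP-D3(BJ)/def2-SVP, 5.0 eV, and the gap from the HOMO of partner B to the LUMO of partner A at B3LYP-D3(BJ)/def2-SVP, 4.8 eV, are about the same. At the saddle point, partner A has given up 0.12 e of charge at the transition state, and partner B has taken up 0.12 e of charge at the transition state. The methylene end has C2 with a charge of -0.41 e at the reactant end of the path and C2 with a charge of -0.29 e at the transition state. The terminal nitrogen has N6 with a charge of -0.16 e at the reactant end of the path and N6 with a charge of -0.08 e at the transition state.

Now the energies. The level is ωB97M-V/def2-TZVP//B3LYP-D3(BJ)/def2-SVP in the gas phase, the energies are given in electronic energy and a barrier is counted from the complex of the two partners, unless something else is named. The two ends of the path are separated by a -51.4 kcal/mol reaction energy in electronic energy between the minima at the two ends of the path at ωB97M-V/def2-TZVP//B3LYP-D3(BJ)/def2-SVP in the gas phase. The cost of reaching the saddle point divides between the partners: the electronic distortion energy of partner B at B3LYP-D3(BJ)/def2-SVP in the gas phase, 11.1 kcal/mol, is smaller than that of partner A, 15.8 kcal/mol. With the attraction between them counted in, the 15.8 kcal/mol of electronic energy to distort partner A, the 11.1 kcal/mol of electronic energy to distort partner B and the electronic interaction energy of -11.2 kcal/mol between them add up to the barrier of 15.7 kcal/mol in electronic energy above the separated molecules at B3LYP-D3(BJ)/def2-SVP in the gas phase. For the climb itself the calculation arrives at a barrier that comes to 22.9 kcal/mol in electronic energy above the complex of the two partners at ωB97M-V/def2-TZVP//B3LYP-D3(BJ)/def2-SVP in the gas phase. The blind forecast of 16.0 kcal/mol for the barrier in electronic energy above the complex of the two partners at ωB97M-V/def2-TZVP//B3LYP-D3(BJ)/def2-SVP in the gas phase was 6.9 kcal/mol too low.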